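Let us start at the board with what is drawn: `C[C:5](Br)=[CH2:8].CC(C)[C:9](=[O:10])[O:2][OH:7]>>C[C@:5]1(Br)[CH2:8][O:7]1.CC(C)[C:9]([OH:10])=[O:2]`. C5 carries a methyl group and a bromine, and the double bond joins it to C8, a bare methylene end. On the peracid, C9 bears an isopropyl group and the carbonyl oxygen O10, and its single bond runs to O2. O2 is joined to O7, and O7 holds H7. As drawn, from left to right, this step is an epoxidation of an alkene by a peracid (the Prilezhaev reaction). Reading across the arrow, we see O7 end up on both C5 and C8, so C8-O7 and C5-O7 form. O7-O2 and O7-H7 break, and H7-O10 forms. That makes three bonds formed and two broken.

What would one expect from these structures alone? The forecaster reasoned that O7 would be delivered to C5 and C8 in one continuous stage through a single transition state. The forecaster argued that the methyl group on C5 would lower the barrier, while the bromine would make the double bond a poorer nucleophile. The forecaster concluded that the net barrier should lie somewhat above that of a simple alkene. The forecaster thought that the proton shift would be coupled to the oxygen-oxygen cleavage, and that the hydrogen should still sit on O7 at the transition state. The forecaster judged that O7-O2 should therefore change earlier than H7-O10. The forecaster expected an early transition state, since the reaction should be strongly exothermic.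

We now turn to the calculation, and two conventions come with it. Here the level is B3LYP-D3(BJ)/def2-SVP in the gas phase, energies are told in electronic energy and a barrier is measured from the complex of the two partners, save where something else is named. By bond order is meant the Wiberg bond order in the IAO basis, by charge the IAO charge.

We keep our eyes on O7 and H7 as we walk the path: once 2% of the stretch of the path in which the bonds change lies behind, the electronic energy at B3LYP-D3(BJ)/def2-SVP in the gas phase has come to 9.9 kcal/mol above the complex of the two partners; C8-O7 measures 2.32 Å (bond order 0.06), C5-O7 measures 2.58 Å (0.04), H7-O10 measures 1.71 Å (0.11), O7-H7 measures 1.00 Å (0.74), O7-O2 measures 1.49 Å (0.91).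

Where does the transition state lie? The transition state lies at 36% of the stretch of the path in which the bonds change. How high does that point stand? The calculation assigns it a barrier of 32.3 kcal/mol above the complex of the two partners, in electronic energy at ωB97M-V/def2-TZVP//B3LYP-D3(BJ)/def2-SVP in the gas phase. The path itself shows a barrier of 21.8 kcal/mol above the complex of the two partners, in electronic energy at B3LYP-D3(BJ)/def2-SVP in the gas phase. The blind forecast of 17.0 kcal/mol for the barrier in electronic energy above the complex of the two partners at B3LYP-D3(BJ)/def2-SVP in the gas phase lies 4.8 kcal/mol under the calculated value.

As to the position of this saddle point between the two ends, the blind forecast that the transition state would be early holds: early or late is judged here by the bond orders: on average the several forming and breaking bonds have come 29% of their way at the transition state (early under 40%, late over 60%), which makes it early; the place on the way, in per cent of the stretch, is a second measure. How do C8-O7 and C5-O7 stand against each other there? At the transition state, C5-O7 is less advanced than C8-O7. We put O7-O2 beside C8-O7 as well: at the transition state, O7-O2 and C8-O7 are about equally far along.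

Do the bonds change together or one after the other? Along the path C5-O7 lags behind C8-O7, and along the path O7-O2 changes before O7-H7. On O7-O2 the calculation is specific: O7-O2 has made half of its change by 36% of the stretch of the path in which the bonds change. For C8-O7, C8-O7 has made half of its change by 38% of that stretch. For the two bonds to H7, along the path H7-O10 and O7-H7 change together, and H7-O10 has made half of its change by 77% of the stretch of the path in which the bonds change. Setting O7-O2 beside H7-O10, the blind forecast that O7-O2 would change before H7-O10 along the path holds: along the path H7-O10 lags behind O7-O2. The forecast that the path would run in one stage holds: the path has a single stage.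

Let us look once more, at C5-O7 and at O7-H7: once 76% of the stretch of the path in which the bonds change lies behind, the electronic energy at B3LYP-D3(BJ)/def2-SVP in the gas phase has come to 4.0 kcal/mol above the complex of the two partners; C8-O7 measures 1.44 Å (bond order 0.91), C5-O7 measures 1.95 Å (0.51), H7-O10 measures 1.36 Å (0.38), O7-H7 measures 1.19 Å (0.48), O7-O2 measures 2.25 Å (0.09). The path goes on beyond the point at 76% of that stretch: the energy there is still 57.9 kcal/mol above the minimum at the product end of the path. The step carries a reaction energy that comes to -53.9 kcal/mol between the minima at the two ends of the path, in electronic energy at B3LYP-D3(BJ)/def2-SVP in the gas phase.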